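`C=C[C:8](=O)[NH:5][C:9](=C)[CH:1](C)C`

Let me list the bonds. C1-C8 forms. C1-C9 breaks. N5-C8 breaks. I read that off the labelled reaction, `C=C[C:8](=O)[NH:5][C:9](=C)[CH:1](C)C>>C=C[C:8](=O)[CH:1](C)C.C=[C:9]=[NH:5]`.

Now the groups. In the reactant `C=C[C:8](=O)[NH:5][C:9](=C)[CH:1](C)C`, N5 is an amide nitrogen. It is bonded to the carbonyl carbon C8 on one side and to the alkene carbon C9 on the other. C8 also carries a vinyl group. C9 carries a terminal methylene and C1. C1 is the isopropyl carbon, with two methyl groups and one hydrogen.

What comes out? C1 is bonded to C8 in the product `C=CC(=O)C(C)C`, a ketone with the vinyl group on one side and the isopropyl group on the other. N5 and C9 stay bonded to each other in the second product, `C=C=N`. There the drawn structure shows a double bond between them, where the reactant had a single one.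

The four labelled atoms are C1, C8, N5 and C9. Joined up, they make a ring of four atoms at the saddle point.

My questions, then. How long are the three changing bonds at the saddle point? Which of the two breaking bonds has changed further there? How high is the barrier?

Geometry is where I go next. The calculation gives lengths of 2.26 Å for C1-C8 and 2.49 Å for C1-C9 and 1.49 Å for N5-C8 at the transition state. I set the two distances to C1 side by side: C1-C8 at the transition state, 2.26 Å, is shorter than C1-C9, 2.49 Å.

Lengths alone do not tell me shares of change. I need bond orders, and a definition: by bond order is meant the Wiberg bond order in the IAO basis, by charge the IAO charge, at B3LYP-D3(BJ)/def2-SVP on the data set's geometries. For the two bonds that break, the calculation finds that the bond order of N5-C8 at the transition state, 0.83, is larger than that of C1-C9, 0.26. In shares of change, C1-C9 stands at 74% of its change in bond order at the transition state, and N5-C8 stands at 24% of its change in bond order. Put as one statement, at the transition state, C1-C9 is further along than N5-C8. For the new bond, C1-C8 stands at 34% of its change in bond order at the transition state. What about the bond that stays? The calculation gives N5-C9 with a bond order of 1.61.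

Does the saddle point look like one side? By the average, the three forming and breaking bonds have made 44% of their change in bond order on average, and the transition state is central.

Now the energies. A convention comes with them: what follows is electronic energy at B3LYP-D3/TZVP in the gas phase wherever nothing else is named, with each barrier counted from the reactant as the data set optimised it on its own. The RGD1 data set gives the energies, at B3LYP-D3/TZVP; ours, on the set's geometries, are the bond orders and charges, at B3LYP-D3(BJ)/def2-SVP; the set assigned the saddle point to this reaction with a trained classifier, and it reports no path followed from it at a DFT level.

How high is the climb? The calculation gives a 108.1 kcal/mol barrier in electronic energy at B3LYP-D3/TZVP in the gas phase (above the reactant as the data set optimised it on its own). How do the two sides compare? The calculation gives a reaction energy of 35.0 kcal/mol in electronic energy at B3LYP-D3/TZVP in the gas phase (between the molecules of the two sides, each as the data set optimised it on its own). And the way back? There the calculation gives a reverse barrier in electronic energy at B3LYP-D3/TZVP in the gas phase (above the separate products, each as the data set optimised it on its own) that comes to 73.2 kcal/mol.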